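I begin with the drawing: `[C:5]([C@]1(C)OC[C@H](CO1)CCCCc1nc(-c2ccccc2)oc1C)([O-:8])=O.C[CH2:1][Br:2]>>n1c(c(C)oc1-c1ccccc1)CCCC[C@H]1CO[C@@](C)(OC1)[C:5]([O:8][CH2:1]C)=O.[Br-:2]`. The forecaster's first thought on seeing these structures was that an oxygen of the carboxylate would attack C1 from the back and push bromide out. The change drawn is a substitution of halide by a carboxylate. I read the drawing next. O8 belongs to the carboxylate on C5. C5 sits on a ring carbon that carries a methyl group and two ring oxygens. That ring has six atoms. C1 carries a methyl group and Br2. O8-C1 forms. C1-Br2 breaks.

Now I set out the forecaster's reasoning, one step at a time. The forecaster reasoned that the charge was shared over two oxygens. It reasoned that this made the carboxylate a modest nucleophile. The forecaster thought the two ring oxygens would make it less basic still. The methyl group on C1 should add to the barrier. The forecaster argued that bromide would be a good leaving group. It expected the reaction to release energy, and that should lower the barrier. The forecaster concluded with one figure for the barrier. It reasoned that O8-C1 would be longer at the saddle point than in the final ester. It expected a stretched C1-Br2 there as well. The forecaster concluded with one length for each bond.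

I turn to the calculation now. The origin of both energies and geometries is OrbMol v2, a neural network potential. One note comes first: gas-phase electronic energy is meant, counted from the complex of both partners, save where noted. How high does the barrier lie? The computation yields a barrier of 14.6 kcal/mol. The blind guess of 17.0 kcal/mol for the barrier lay 2.4 kcal/mol too high. The path was traced from a single starting conformer.

I commit to that and go on to the bonds. GFN2-xTB provided charges and Wiberg bond orders. I read O8-C1 with a bond order of 0.30 in the transition structure, C1-Br2 with a bond order of 0.52 and C5-O8 with a bond order of 1.41. Next I ask about charge. The substrate has given up charge at the saddle point, and the bromoethane has taken up charge at the saddle point.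

Lengths remain. I take the bond that breaks. The optimised structures have C1-Br2 of length 1.98 Å at the start of the path and C1-Br2 at 2.45 Å in the transition state. The guess of 2.33 Å for C1-Br2 was 0.12 Å too short. Now I take the bond that forms. The computed geometries have O8-C1 measuring 1.46 Å at the end of the path and O8-C1 at 2.07 Å at the saddle. The guess of 2.02 Å for O8-C1 ended up 0.05 Å too short. The potential imitates ωB97M-V/def2-TZVPD.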